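`C[C:9]1(C)[C:2](=O)[O:6][C@@H:3]1c1ccccc1F>>C[C:9](C)=[CH:3]c1ccccc1F.O=[C:2]=[O:6]`

`C[C:9]1(C)[C:2](=O)[O:6][C@@H:3]1c1ccoc1>>C[C:9](C)=[CH:3]c1ccoc1.O=[C:2]=[O:6]`

Taken from left to right as drawn, the one reaction is a loss of carbon dioxide from a beta-lactone ([2+2] cycloreversion to an alkene) and so is the other.

Same in the 2-fluorophenyl member and the 3-furyl member: the left-hand side is one molecule, a four-membered ring of C9, C2, O6 and C3, with two methyl groups on C9, a carbonyl oxygen on C2, and a hydrogen plus the varied group on C3. The right-hand side is two molecules: carbon dioxide, holding C2 and O6, and an alkene, holding C9 and C3. Gone on the right are two ring bonds, C9-C2 and C3-O6. What the right-hand side has and the left lacks are the second bonds of C9-C3 and O6-C2: each rises to a double bond. The one changed group stands on C3: 2-fluorophenyl in the 2-fluorophenyl member, 3-furyl in the 3-furyl member. On both sides of each reaction it sits directly on C3, an atom whose bonds change, and it is attached through a ring carbon. The fluorine is further off, on the ring carbon beside that attachment carbon. The furan oxygen is further off too, one ring carbon away from the attachment carbon.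

Two reaction energies within 1.0 kcal/mol of each other are too close to call; otherwise the more negative one is named as the lower; either member's reaction energy is a difference between the separate, relaxed molecules of the two sides: right-hand side less left-hand side; the structures of reactants and products were optimised once, in the gas phase, and both media use them; only the medium changes; the reaction energies stay electronic and at B3LYP-D3(BJ)/def2-SVP.

For the reaction energy in the gas phase the calculation returns -9.2 kcal/mol for the 2-fluorophenyl member and -11.6 kcal/mol for the 3-furyl member: the 3-furyl member is lower in reaction energy by 2.4 kcal/mol.

In a conductor-like polarizable continuum model of toluene the 2-fluorophenyl member shows a reaction energy of -8.3 kcal/mol, the 3-furyl member one of -10.4 kcal/mol: a difference of 2.1 kcal/mol, and the 3-furyl member lies lower.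

Run the 3-furyl member's reaction forwards and the 2-fluorophenyl member's backwards, on paper: the energy of that exchange is the 3-furyl member's reaction energy less the 2-fluorophenyl member's.

The 2-fluorophenyl member's reaction energy shifts by +0.9 kcal/mol between the gas phase and the conductor-like model of toluene; the 3-furyl member's shifts by +1.2 kcal/mol; the difference between the two changes by 0.3 kcal/mol, from -2.4 kcal/mol to -2.1 kcal/mol.

Within the class (196 counted pairs from 106 reactions), 0.3 kcal/mol is the median size of a difference's change, 1.4 kcal/mol that of a reaction energy's shift; in eight pairs out of ten the change is 0.5 kcal/mol or less; 140 pairs can be ranked in the gas phase, and in the conductor-like model of toluene the ranking is unchanged in 133, reversed in none and lost, as too close, in 7; that count includes this pair.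

In the case of one more pair from this class, the difference in the gas phase serves as the estimate in the conductor-like model of toluene, to within 0.5 kcal/mol eight times out of ten; in 133 of the 140 ranked pairs the lower member stays the same; for a single reaction energy the median shift is 1.4 kcal/mol, two times the difference's 0.3 kcal/mol or more; the 0.5 kcal/mol reflects how the differences scatter, not how accurate the continuum model is.

Held against that rule, this pair's difference changes by 0.3 kcal/mol, within the rule's 0.5 kcal/mol; and the 3-furyl member keeps the lower reaction energy from the gas phase to the conductor-like model of toluene.

How often such an estimate holds was counted on some computed cases of the class; for further cases it may hold less often.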